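Student: Which bonds change when these two molecules react, and how high is the barrier?

Tutor: Start with the drawing: `Clc1cccc([C:7](c2cccc(Cl)c2)=[O+:5][O-:4])c1.[OH2:8]>>Clc1cccc([C:7](c2cccc(Cl)c2)([O:5][OH:4])[OH:8])c1`. On the left, C7 carries two benzene rings, each with a chlorine in the meta position. C7 is also double-bonded to O5, which has a formal positive charge and bears O4, with its formal negative charge. The other molecule is simply O8 with its hydrogens, one of them H8. On the right, C7 holds O8 as a hydroxyl group, and O4 at the end of the oxygen chain carries H8.

As drawn, from left to right, this step is an addition of the O-H bond of a single water or alcohol molecule across a carbonyl oxide, computed in the gas phase. Partner A is `[O-:4][O+:5]=[C:7](c1cccc(Cl)c1)c1cccc(Cl)c1`, which bears O4, O5 and C7, and partner B is `[OH2:8]`, which bears H8 and O8.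

Reading across the arrow, C7-O8 forms, O4-H8 forms and O8-H8 breaks, while C7-O5 drops to a single bond. Where do the reacting atoms stand at the transition state, and which partner gives electrons?

The optimised saddle point has lengths of 2.03 Å for C7-O8 and 1.36 Å for O4-H8 and 1.12 Å for O8-H8 at the transition state. Next come the bond orders: the bond orders are of Wiberg's kind, in the IAO basis and the charges are IAO charges, at B3LYP-D3(BJ)/def2-SVP. How far has each bond come? C7-O8 stands at 33% of its change in bond order at the transition state, O4-H8 stands at 33% of its change in bond order, and O8-H8 stands at 31% of its change in bond order. Where does that place the saddle point on the path? The transition state is early. And how do the bonds to H8 behave? Along the path O4-H8 and O8-H8 change together, and along the path the bonds change in one stage.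

Which way does charge go? Partner B has given up 0.03 e of charge at the transition state, and partner A has taken up 0.03 e of charge at the transition state. On the orbital side, the gap from the HOMO of partner B to the LUMO of partner A at B3LYP-D3(BJ)/def2-SVP, 5.0 eV, is smaller than the gap from the HOMO of partner A to the LUMO of partner B at B3LYP-D3(BJ)/def2-SVP, 7.4 eV.

Now the energies: energies are given in free energy (low modes after Grimme, 1 M) at B3LYP-D3(BJ)/def2-TZVP//B3LYP-D3(BJ)/def2-SVP in the gas phase, unless something else is named, and a barrier is counted from the complex of the two partners. What does it cost to bend each partner into shape? The electronic distortion energy of partner A at B3LYP-D3(BJ)/def2-SVP in the gas phase, 16.6 kcal/mol, is larger than that of partner B, 10.6 kcal/mol. Against that cost stands an electronic interaction energy of -32.2 kcal/mol between the two distorted partners at the transition state at B3LYP-D3(BJ)/def2-SVP in the gas phase.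

How high is the step, then? The calculation gives an 11.1 kcal/mol barrier in free energy (low modes after Grimme, 1 M) above the complex of the two partners at B3LYP-D3(BJ)/def2-TZVP//B3LYP-D3(BJ)/def2-SVP in the gas phase. And where does the step end? Its balance is a reaction energy in free energy (low modes after Grimme, 1 M) between the minima at the two ends of the path at B3LYP-D3(BJ)/def2-TZVP//B3LYP-D3(BJ)/def2-SVP in the gas phase that comes to -20.4 kcal/mol. On the same geometries the more reliable ωB97M-V/def2-TZVP puts this step's reaction energy about 11 kcal/mol lower than B3LYP-D3(BJ)/def2-TZVP does, which would make it about -31 kcal/mol in free energy.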